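`COc1ccccc1[S@@+:8]([CH2-:4])[CH2:1][CH3:7]>>COc1ccccc1[S:8][CH3:4].[CH2:1]=[CH2:7]`

`F[C:6](F)(F)[S@+:8]([CH2-:4])[CH2:1][CH3:7]>>F[C:6](F)(F)[S:8][CH3:4].[CH2:1]=[CH2:7]`

The two reactions drawn here belong to one class: read from left to right, each is an alpha',beta elimination of a free sulfonium ylide over five centres, the ylide carbon taking the beta hydrogen, giving an alkene and a sulfide.

The single change between the two structures is the group on S8: the 2-methoxyphenyl member carries a 2-methoxyphenyl ring there, and the trifluoromethyl member carries a trifluoromethyl group, whose carbon is C6. In each reactant, S8 bears a formal positive charge and is bonded to three carbons: that of the varied group, the methylene carbon C4 with its formal negative charge, and C1 of an ethyl group. C1 is a methylene carbon, and the neighbouring methyl carbon C7 holds H7. In both reactions the H7-C4 bond forms, while the H7-C7 and C1-S8 bonds break. C7-C1 rises to a double bond. S8 stays bonded to C4 and to the varied group, and neither atom has a formal charge in the products. The varied group is attached directly to S8, an atom that gives up a bond. In the 2-methoxyphenyl member, a ring carbon joins the group to S8, and the methoxy group stands on the adjacent ring carbon. The products are ethene, from C1 and C7, and a sulfide in which C4 is a methyl carbon carrying the former H7: 2-methoxyphenyl methyl sulfide from the 2-methoxyphenyl member, and methyl trifluoromethyl sulfide from the trifluoromethyl member.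

The numbers compared are barriers at B3LYP-D3(BJ)/def2-SVP in the gas phase; no structure is optimised anew for the other kind of energy: geometries and harmonic frequencies are those of B3LYP-D3(BJ)/def2-SVP; for either member a barrier is the height above the reactant at its lowest located minimum; gaps of 1.0 kcal/mol or less are left uncalled; 298.15 K and 1 atm, ideal gas, are the conditions of the free energies.

In electronic energy the calculation gives 12.5 kcal/mol for the 2-methoxyphenyl member and 13.3 kcal/mol for the trifluoromethyl member, a gap of 0.8 kcal/mol: too close to call.

The 2-methoxyphenyl member's barrier stands at 10.2 kcal/mol and the trifluoromethyl member's at 11.8 kcal/mol in free energy, a gap of 1.6 kcal/mol with the 2-methoxyphenyl member as the lower.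

The 2-methoxyphenyl member's barrier moves by -2.3 kcal/mol from electronic energy to free energy, the trifluoromethyl member's by -1.5 kcal/mol; taken as the trifluoromethyl member's barrier less the 2-methoxyphenyl member's, the gap is +0.8 kcal/mol in electronic energy and +1.6 kcal/mol in free energy, a move of 0.8 kcal/mol.

Over 51 counted pairs, made of 49 reactions of this class, the same change of the kind of energy moves a barrier by 2.2 kcal/mol in the median and a pair's gap by 0.3 kcal/mol, sizes without sign; eight of ten gaps move by 0.7 kcal/mol or less; 17 of the pairs have a gap that is called in electronic energy: in free energy the order is kept in 13 of these, turned round in none and too close to call in 4; the class's count takes in this pair too.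

As for a further pair of this class, carry the gap over from electronic energy to free energy unchanged and allow 0.7 kcal/mol, which covers eight cases of ten; a single barrier is another matter: its median move, 2.2 kcal/mol, is at least twice the gap's, 0.3 kcal/mol; none of these numbers says how accurate the harmonic treatment is.

This pair's gap moves by 0.8 kcal/mol, beyond the allowance of 0.7 kcal/mol; in electronic energy the two are too close to call; in free energy the 2-methoxyphenyl member has the lower barrier.

How often such an estimate holds was counted on some computed cases of the class; for further cases it may hold less often.

B3LYP-D3(BJ)/def2-SVP puts the electronic barriers too low: on the same geometries ωB97M-V/def2-TZVP gives 21.5 kcal/mol for the 2-methoxyphenyl member and 21.9 kcal/mol for the trifluoromethyl member.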